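`[cH:9]1[cH:2][n:3][n:5][cH:6][n:11]1.[CH2:10]=[CH2:8]>>[CH:9]1=[N:11][C@@H:6]2[N:5]=[N:3][C@H:2]1[CH2:10][CH2:8]2`

`[cH:9]1[cH:2][n:3][n:5][cH:6][n:11]1.CS[CH:8]=[CH2:10]>>CS[C@@H:8]1[C@@H:6]2[N:5]=[N:3][C@@H:2]([CH:9]=[N:11]2)[CH2:10]1`

Each of the two reactions drawn here, read from left to right, is a Diels-Alder reaction of an azine with an alkene or allene.

The single change between the two structures sits on C8: the hydrogen member carries a hydrogen there, and the methylthio member carries a methylthio group, bound to C8 through its sulfur. C8 is itself a reacting atom, one of the two alkene carbons, and it gains a bond in both reactions. The alkene of the hydrogen member is ethene; that of the methylthio member is methyl vinyl sulfide, with C10 as its methylene end. The azine is the same molecule in both: a six-membered ring of C9, C2, N3, N5, C6 and N11, with three nitrogens and three carbons, each carbon bearing a hydrogen. Two bonds form, C2-C10 and C6-C8, and none breaks as drawn. C10-C8 drops to a single bond. N3-N5 rises to a double bond, and so does C9-N11. C2-N3, N5-C6, C9-C2 and C6-N11 each drop to a single bond. Each product is a bicycle with C2 and C6 as bridgeheads, joined by three bridges of two atoms: N3 and N5, C9 and N11, C10 and C8. In the methylthio member's product the methylthio group stays on C8, next to the bridgehead C6.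

The geometries come from the gas phase for both media; a barrier means, for both members, the height above the separated molecules; the barriers are given in electronic energy, all of them at B3LYP-D3(BJ)/def2-SVP; gaps of 1.0 kcal/mol or less are left uncalled.

For the hydrogen member the barrier in the gas phase is 14.9 kcal/mol, for the methylthio member it is 17.7 kcal/mol; the gap is 2.8 kcal/mol, and the lower barrier is the hydrogen member's.

In a conductor-like polarizable continuum model of acetonitrile one finds a barrier of 14.8 kcal/mol for the hydrogen member and of 18.3 kcal/mol for the methylthio member: the hydrogen member has the lower barrier, by 3.5 kcal/mol.

The barriers move by -0.1 kcal/mol for the hydrogen member and by +0.6 kcal/mol for the methylthio member between the gas phase and the conductor-like model of acetonitrile; taken as the methylthio member's barrier less the hydrogen member's, the gap is +2.8 kcal/mol in the gas phase and +3.5 kcal/mol in the conductor-like model of acetonitrile, a move of 0.7 kcal/mol.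

For the 406 pairs counted in this class, which 314 reactions make up, the median size of a barrier's move is 1.1 kcal/mol, that of a gap's move 0.7 kcal/mol; 1.4 kcal/mol or less is the move of eight gaps in ten; of the 254 pairs whose gap is called in the gas phase, the order in the conductor-like model of acetonitrile is the same in 192, the reverse in 5 and too close to call in 57; this pair is among those counted.

For a further pair of this class, the gap in the conductor-like model of acetonitrile is usually found within 1.4 kcal/mol of the gap in the gas phase; against a gap's 0.7 kcal/mol, a barrier's own median move is 1.1 kcal/mol: more, but not twice as much; the 1.4 kcal/mol comes from the spread of the gaps' moves and says nothing of the error of the continuum model.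

For this pair the gap's move is 0.7 kcal/mol: within the 1.4 kcal/mol that covers eight cases of ten; the pair's order holds: the hydrogen member has the lower barrier in the gas phase and in the conductor-like model of acetonitrile.

How often such an estimate holds was counted on some computed cases of the class; for further cases it may hold less often.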